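Let us look at what sits around the reacting atoms: `C/[CH:2]=[CH:8]/[CH:3]=[CH2:4].O=C1NC(=O)[CH:9]=[CH:5]1>>C[C@H:2]1[CH:8]=[CH:3][CH2:4][C@H:5]2C(=O)NC(=O)[C@@H:9]12`. On the left, C2 carries a methyl group, and C4 at the other end of the diene is a methylene end. In the second molecule, C5 and C9 are joined by a double bond. Each of them has a carbonyl group next to it, in a five-membered ring with a nitrogen between the two carbonyl carbons. Comparing the two sides, C4-C5 forms and C2-C9 forms, and a ring of six carbons closes. C3-C8 rises to a double bond. C4-C3 drops to a single bond, C8-C2 drops to a single bond and C5-C9 drops to a single bond.

The step drawn here, read from left to right, is a Diels-Alder reaction.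

How high is the climb, and how far down does it lead? From the structures one would expect the two carbonyl groups to pull electron density away from the double bond between them. The forecaster reasoned that this pull would lower the unoccupied orbital of that partner. The forecaster reasoned that the methyl group would raise the occupied orbital of the diene. The diene would also have to take up a cisoid arrangement at some cost. At the other end of the path, one would expect two pi bonds to give way to two sigma bonds with a release of energy, and the fused five-membered ring should keep back some of that release.

Now we need energies. The setting, unless another is named: electronic energy, ωB97M-V/def2-TZVP//B3LYP-D3(BJ)/def2-SVP, the gas phase, with a barrier measured from the separated molecules.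

For this saddle point we write down an 11.1 kcal/mol barrier at ωB97M-V/def2-TZVP//B3LYP-D3(BJ)/def2-SVP in the gas phase, in electronic energy, above the separated molecules. The blind forecast of 15.0 kcal/mol for the barrier in electronic energy above the separated molecules at ωB97M-V/def2-TZVP//B3LYP-D3(BJ)/def2-SVP in the gas phase turned out 3.9 kcal/mol too high.

Let us stay at the same saddle point and change the kind of energy. Zero-point energy brings us to a 13.0 kcal/mol barrier at ωB97M-V/def2-TZVP//B3LYP-D3(BJ)/def2-SVP in the gas phase, in electronic energy with zero-point energy, above the separated molecules. The enthalpy of activation is the heat content of the saddle point minus that of the separated molecules, with vibrational and thermal terms counted in. On the board it appears as a 12.2 kcal/mol barrier at ωB97M-V/def2-TZVP//B3LYP-D3(BJ)/def2-SVP in the gas phase, in enthalpy, above the separated molecules. Free energy then brings a 26.0 kcal/mol barrier at ωB97M-V/def2-TZVP//B3LYP-D3(BJ)/def2-SVP in the gas phase, in free energy (harmonic, 1 atm), above the separated molecules. Treating the low modes differently, we have a 26.4 kcal/mol barrier at ωB97M-V/def2-TZVP//B3LYP-D3(BJ)/def2-SVP in the gas phase, in free energy (low modes after Grimme, 1 atm), above the separated molecules. With the standard state changed, that treatment gives a 24.5 kcal/mol barrier at ωB97M-V/def2-TZVP//B3LYP-D3(BJ)/def2-SVP in the gas phase, in free energy (low modes after Grimme, 1 M), above the separated molecules, and the harmonic one gives a 24.1 kcal/mol barrier at ωB97M-V/def2-TZVP//B3LYP-D3(BJ)/def2-SVP in the gas phase, in free energy (harmonic, 1 M), above the separated molecules.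

Now we follow the path to the product. We start with a reaction energy of -41.0 kcal/mol at B3LYP-D3(BJ)/def2-SVP in the gas phase, in electronic energy, between the minima at the two ends of the path. Next we note a reaction energy of -44.7 kcal/mol at ωB97M-V/def2-TZVP//B3LYP-D3(BJ)/def2-SVP in the gas phase, in electronic energy, between the minima at the two ends of the path. The last entry is a reaction energy of -47.4 kcal/mol at ωB97M-V/def2-TZVP//B3LYP-D3(BJ)/def2-SVP in the gas phase, in electronic energy, between the separate, relaxed molecules of the two sides. The blind forecast of -38.0 kcal/mol for the reaction energy in electronic energy between the separate, relaxed molecules of the two sides at ωB97M-V/def2-TZVP//B3LYP-D3(BJ)/def2-SVP in the gas phase turned out 9.4 kcal/mol too high.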